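`C[Si](C)(C)[C:6](=[CH2:1])[CH2:3][O:4][C:9]#[N:2]`

Only one position changes in this series: the group on C6. Five groups are tried there: trimethylsilyl in `C=C(COC#N)[Si](C)(C)C`, trifluoromethyl in `C=C(COC#N)C(F)(F)F`, methoxycarbonyl in `C=C(COC#N)C(=O)OC`, acetyl in `C=C(COC#N)C(C)=O` and tert-butyl in `C=C(COC#N)C(C)(C)C`.

What do the five reactions share? The trimethylsilyl member, drawn with its labels, stands for them all: `C[Si](C)(C)[C:6](=[CH2:1])[CH2:3][O:4][C:9]#[N:2]>>C[Si](C)(C)[C:6]([CH2:1][N:2]=[C:9]=[O:4])=[CH2:3]`. In every member N2-C1 forms and O4-C3 breaks. At the transition state the reacting atoms form a ring of six atoms: C1, C6, C3, O4, C9 and N2. In the same step C3-C6 rises to a double bond, C6-C1 drops to a single bond and C9-O4 rises to a double bond. N2-C9, a triple bond in the reactant, is a double bond in the product. The unit of O4, C9 and N2 thus moves from C3 to C1, and it ends up bound through nitrogen.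

Where does the varied group sit relative to all this? C6 stands between C1 and C3, and it is a member of the ring. The group is bound directly to that ring atom, and it stands on neither atom that gains or loses a partner. How do the five groups sort as drawn? In the trimethylsilyl member, silicon is bound to C6; in the other four, carbon is. In the acetyl and methoxycarbonyl members that carbon is a carbonyl carbon, with a double bond to oxygen. In the trifluoromethyl and tert-butyl members it is a saturated carbon bearing three fluorine atoms or three methyl groups. The tert-butyl and trimethylsilyl groups thus both carry three methyl groups on the atom bound to C6.

How high is the climb to this ring, and how much does it depend on the group? An energy scale comes first: energies are given in electronic energy at ωB97M-V/def2-TZVP//B3LYP-D3(BJ)/def2-SVP in the gas phase, unless something else is named, and a barrier is counted from the reactant at its lowest located minimum. In the calculation, in rising order of the barrier in electronic energy above the reactant at its lowest located minimum at ωB97M-V/def2-TZVP//B3LYP-D3(BJ)/def2-SVP in the gas phase: the acetyl member, 18.7 kcal/mol, and the methoxycarbonyl member, 18.7 kcal/mol, and the tert-butyl member, 19.1 kcal/mol, and the trimethylsilyl member, 19.3 kcal/mol, and the trifluoromethyl member, 19.4 kcal/mol, about the same. The five members span a range of 0.7 kcal/mol between the lowest and the highest value of the barrier in electronic energy above the reactant at its lowest located minimum at ωB97M-V/def2-TZVP//B3LYP-D3(BJ)/def2-SVP in the gas phase in the series.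

Does the reaction energy change from member to member along with the barrier? Each product has the chain of N2, C9 and O4 on C1, with the double bond now between C3 and C6. Turning to the two sides of each reaction, in rising order of the reaction energy in electronic energy between the separate, relaxed molecules of the two sides at ωB97M-V/def2-TZVP//B3LYP-D3(BJ)/def2-SVP in the gas phase: the trifluoromethyl member, -28.3 kcal/mol, and the acetyl member, -27.8 kcal/mol, and the methoxycarbonyl member, -27.6 kcal/mol, about the same; the tert-butyl member, -25.9 kcal/mol, and the trimethylsilyl member, -25.5 kcal/mol, about the same.

What do the optimised structures look like at the saddle point? Two distances are worth asking about, one for the bond that forms and one for the bond that breaks. For the forming bond, in rising order of the length of N2-C1 at the transition state: the acetyl member, 2.32 Å, and the methoxycarbonyl member, 2.33 Å, and the trifluoromethyl member, 2.33 Å, about the same; the tert-butyl member, 2.42 Å, and the trimethylsilyl member, 2.42 Å, about the same. For the breaking bond, in rising order of the length of O4-C3 at the transition state: the trifluoromethyl member, 1.96 Å, and the methoxycarbonyl member, 1.97 Å, and the acetyl member, 1.98 Å, about the same; the trimethylsilyl member, 2.02 Å, and the tert-butyl member, 2.04 Å, about the same.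

How far has each bond changed by then? The bond orders are of Wiberg's kind, in the IAO basis, at B3LYP-D3(BJ)/def2-SVP. On that measure, the transition state is early in all five members.

Which of the two bonds has come further in each member? Start with the two groups that carry three methyl groups on the atom bound to C6. N2-C1 has made 19% of its change in bond order at the transition state of the trimethylsilyl member, and O4-C3 has made 58% of its change in bond order. N2-C1 has made 19% of its change in bond order at the transition state of the tert-butyl member, and O4-C3 has made 59% of its change in bond order.

The two groups with a carbonyl carbon on C6 come next. N2-C1 has made 22% of its change in bond order at the transition state of the acetyl member, and O4-C3 has made 55% of its change in bond order. N2-C1 has made 22% of its change in bond order at the transition state of the methoxycarbonyl member, and O4-C3 has made 55% of its change in bond order.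

The trifluoromethyl group remains. N2-C1 has made 22% of its change in bond order at the transition state of the trifluoromethyl member, and O4-C3 has made 55% of its change in bond order.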